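Which bonds have to be made and broken to get from the left side to the right side of `COC/[N:2]=[C:1](\C)[O:3][C:6](C)=O>>COC[N:2]([C:1](C)=[O:3])[C:6](C)=O`?

N2-C6 has to form and O3-C6 has to break. As drawn, from left to right, this step is a Mumm rearrangement. On the left stands an open-chain molecule with a carbon-nitrogen double bond, C1-N2. C1 carries a methyl group and O3. N2 carries a methoxymethyl group, attached through its methylene carbon. O3 is a bridging oxygen, bonded to C1 and also to C6, the carbonyl carbon of an acetyl group. On the right stands an imide: N2 has three single bonds, to the methylene carbon of the methoxymethyl group, to C1 and to C6. C1 and C6 are each the carbonyl carbon of an acetyl group. Now take the reacting atoms one at a time. C6 passes from O3 to N2. C1-N2 drops to a single bond, and C1-O3 rises to a double bond. N2 has two neighbours on the left and three on the right. O3 has two neighbours on the left and, as a carbonyl oxygen on the right, is bonded to C1 alone.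

By reaction energy is meant the difference between the reactant and the product, each at its lowest located minimum; the energies are electronic, in the gas phase; the geometries come from B3LYP-D3(BJ)/def2-SVP and stay the same at both levels. This step's reaction energy is -20.4 kcal/mol at B3LYP-D3(BJ)/def2-SVP and -17.6 kcal/mol at ωB97M-V/def2-TZVP; the shift is +2.8 kcal/mol. Within the class, over 147 counted steps, the median shift is +2.3 kcal/mol, with eight of ten between +1.5 kcal/mol and +3.1 kcal/mol; this step, one of those counted, lies inside that span. On a further step of the class, add 2.3 kcal/mol to the value at B3LYP-D3(BJ)/def2-SVP, and the result estimates that step's reaction energy at ωB97M-V/def2-TZVP; 0.8 kcal/mol is the margin (how far that span reaches from its median); such a margin covers the move from one level to the other and says nothing of the error left at the second. On this step: -20.4 kcal/mol plus 2.3 kcal/mol gives -18.1 kcal/mol; the calculation at ωB97M-V/def2-TZVP has -17.6 kcal/mol; the difference, 0.5 kcal/mol, is inside the margin.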